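`[H]/N=[C:2](/C)[C:9](C)(C)[N:5]=[C:1]=O`

The bonds to be made and broken, C9-C1 and C2-N5 on one side and C9-C2 on the other, stand in this reaction: `[H]/N=[C:2](/C)[C:9](C)(C)[N:5]=[C:1]=O>>[H]/N=[C:2](/C)[N:5]1[C:1](=O)[C:9]1(C)C`. A class here gathers steps in which the same bonds change; in this step a carbon-carbon bond forms, a carbon-nitrogen bond forms, a carbon-carbon bond breaks and a carbon-nitrogen double bond becomes a single bond; its fellow members are steps that start from one molecule, from a public data set, recomputed here. Of a structure only the changing bonds, and which of them have an atom in common, decide on membership; 10 non-hydrogen atoms is the largest member's size.

The reactant is one open-chain molecule built around a quaternary carbon. C9 bears two methyl groups and is bonded to C2 and to N5. C2 carries a methyl group and a double bond to a nitrogen that bears hydrogen. N5 is the nitrogen of an isocyanate group: it is doubly bonded to C1, and C1 is doubly bonded to oxygen. Four atoms react: C1, C2, N5 and C9. The C9-C2 bond breaks. The new C2-N5 bond forms, and the new C9-C1 bond forms. The N5-C1 bond drops to a single bond. At the saddle point the reacting atoms form a ring of four atoms. New in the product is a ring of three atoms, N5, C1 and C9: C1 is its carbonyl carbon, C9 bears the two methyl groups, and N5 carries C2 outside the ring, with C2 now an amidine carbon.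

The two barriers are taken from the minimum at the reactant end of the path; one level serves throughout, B3LYP-D3(BJ)/def2-SVP in the gas phase, for geometries and harmonic frequencies too; in this class one molecule passes through the saddle point. The energy that vibrations keep at absolute zero, the zero-point energy, differs between starting point and saddle point: that difference is added to the electronic barrier. A correction of -2.2 kcal/mol leads from this step's barrier of 90.0 kcal/mol in electronic energy to 87.8 kcal/mol with zero-point energy. In the 99 steps counted for this class the median correction is -2.4 kcal/mol, four in five from -3.3 kcal/mol to -1.5 kcal/mol; this step's correction lies inside that range. On a further step of the class take 2.4 kcal/mol off the electronic barrier and keep a margin of 0.9 kcal/mol: that held in at least four of five counted steps. Applied here the rule yields 87.6 kcal/mol, the calculation 87.8 kcal/mol; that leaves 0.2 kcal/mol, which is inside the margin.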